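Made and broken in `C[C@@H:1]([OH:2])[C@H:5](N)[CH:8]=O>>C/[CH:1]=[CH:5]\N.O=[CH:8][OH:2]`: C8-O2 is made, C5-C8 and C1-O2 are broken. This step is classed by the bonds that change in it: a carbon-oxygen bond forms, a carbon-carbon bond breaks, a carbon-oxygen bond breaks and a carbon-carbon single bond becomes a double bond; the other members are steps that start from one molecule, taken from two public data sets and computed anew, that share this pattern. Membership goes by the changing bonds and by which of them share an atom, not by what else the molecule bears; the largest member has 10 non-hydrogen atoms.

Notes to self on the reactant, `C[C@@H:1]([OH:2])[C@H:5](N)[CH:8]=O`: a chain of four carbons, running from the methyl carbon through C1 and C5 to the aldehyde carbon C8. C1 bears the methyl group, a hydrogen and the hydroxyl group, whose oxygen is O2. C5 bears an amino group and a hydrogen, and it links C1 to C8. C8 carries its own hydrogen and its doubly bonded oxygen. C1 and C5 are both stereocentres as drawn. Along the chain, O2 and C8 are three bonds apart, with C1 and C5 between them. At the saddle point the reacting atoms C1, O2, C8 and C5 form a ring of four atoms. The step splits one molecule into two. C1-C5 rises to a double bond in `C/[CH:1]=[CH:5]\N`, an enamine with the methyl group on C1 and the amino group on C5 drawn cis across that bond. The other product is formic acid, `O=[CH:8][OH:2]`, where the new C8-O2 bond gives C8 a hydroxyl group in the place of C5.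

One level throughout, B3LYP-D3(BJ)/def2-SVP, gas phase, geometries and harmonic frequencies included; in this class one molecule passes through the saddle point; each barrier is taken from the minimum at the reactant end of the path. Vibrations keep half a quantum each even at absolute zero: the zero-point energy; its change on the way to the saddle point goes into the barrier. -2.1 kcal/mol: that is the correction of this step, whose barrier is 57.8 kcal/mol in electronic energy and 55.7 kcal/mol with zero-point energy. 325 steps counted for the class: a median correction of -3.1 kcal/mol, four in five between -4.3 kcal/mol and -2.0 kcal/mol; this step's correction lies inside that range. The rule to carry over: electronic barrier less 3.1 kcal/mol gives the barrier with zero-point energy, within 1.2 kcal/mol for at least four in five counted steps. What the median correction gives here, 54.7 kcal/mol, misses the computed 55.7 kcal/mol by 1.0 kcal/mol: inside the margin.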